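The groups flanking the moving bond come first, taking each molecule in turn.

Compound P is drawn as `CC[n:5]1cn[cH:2][c:6]1-[c:4]1[c:3]2[cH:8]c(OC(F)(F)F)ccc2[nH][cH:7]1`. A five-membered imidazole ring joins through C6 to C4 of an indole. The methylene on N5 belongs to an ethyl group, and the indole's six-membered ring carries a trifluoromethoxy group. Within the indole, C7 is bonded to the ring nitrogen, and the ring carbon bonded to C3 carries H8. Next to the axis of compound P, C7 bears a hydrogen, C3 belongs to a fused ring, C2 bears a hydrogen and N5 bears a methylene carbon.

Compound Q is drawn as `Cc1nc(C(=O)N2CCCC2)[cH:11][c:16](-[c:15]2[c:10](F)cc(F)c[cH:13]2)[c:12]1[CH2:14]N`. A pyridine ring joins through C16 to C15 of a difluorophenyl ring, with the second fluorine para to C15. The two carbons beside the pyridine nitrogen carry a methyl group and a pyrrolidine amide. The methylene on C12 carries an amino group and H14. Of the four atoms beside the axis of compound Q, C11 bears a hydrogen, C12 bears a methylene carbon, C13 bears a hydrogen and C10 bears a fluorine.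

Compound R is drawn as `Cc1nc(C(=O)NCC(N)=O)[cH:20][c:17](-[c:18]2[cH:22]cc(Cl)c[c:24]2Cl)[c:23]1[CH2:21]N`. Here C17 of a pyridine ring is bonded to C18 of a dichlorophenyl ring, with the second chlorine para to C18. The pyridine carries a methyl group and an amide whose nitrogen leads through a methylene to a terminal primary amide. The methylene on C23 carries an amino group and H21, while H22 sits on C22. Around C17-C18 of compound R, C23 bears a methylene carbon, C20 bears a hydrogen, C24 bears a chlorine and C22 bears a hydrogen.

In each the step is a biaryl-type turn through the plane. More than the nearest groups differs between them. How do the three barriers rank?

Each turn carries the edges of the two rings past each other, and the pairs can be read from the labels. At the top of the barrier C3 of compound P faces C2 and C7 faces N5. Going through the plane brings C12 of compound Q past C13 and C11 past C10. Going through the plane brings C23 of compound R past C22 and C20 past C24.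

All of this is for the gas phase, in electronic energy, with barriers taken from the minimum where the turn starts. In place of DFT stands OrbMol v2, a neural network potential whose teacher was ωB97M-V/def2-TZVPD; each barrier comes from one starting conformer only. One saddle point was located for each; other ways were not computed.

The path of the imidazole compound climbs to a saddle point 3.8 kcal/mol above the start for compound P. The twist about C4-C6 of compound P is about 90° in the starting form, 1° at the top of the barrier and about 50° in the final form. H8···H2 of compound P closes to 1.95 Å at the top of the barrier. The step of compound P ends 1.2 kcal/mol above where it began.

The difluorophenyl compound gives a 13.3 kcal/mol barrier for compound Q. The twist of one ring against the other of compound Q moves from about 65° through 4° at the top of the barrier to about 60°. H14···H13 of compound Q closes to 1.76 Å at the top of the barrier. The two minima of compound Q lie 0.0 kcal/mol apart, too little to call one the lower.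

The dichlorophenyl compound passes through a saddle point 18.9 kcal/mol above the start for compound R. The twist about C17-C18 of compound R is about 70° in the starting form, 7° at the top of the barrier and about 80° in the final form. The nearest approach on that side of compound R is H21···H22 at 1.82 Å. 0.9 kcal/mol parts the two ends of compound R, which count as level.

From the lowest barrier to the highest the order is compound P, compound Q, compound R.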